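In the reaction as drawn, `CC(=O)[N-:3][N+:4](C)=[CH2:6].N#C[CH:9]=[CH2:8]>>CC(=O)[N:3]1[N:4](C)[CH2:6][C@@H:9](C#N)[CH2:8]1`, an acetyl group sits on N3 and a methyl group on N4, the two adjacent nitrogens of the dipole, and a cyano group sits on C9 of the alkene. As drawn, from left to right, this step is a 1,3-dipolar cycloaddition of an azomethine imine to an alkene. The azomethine imine `[CH2:6]=[N+:4](C)[N-:3]C(C)=O` is an open chain of three atoms: N3 carries a formal negative charge, N4 a formal positive charge, and N4 is double-bonded to the methylene carbon C6. The alkene `[CH2:8]=[CH:9]C#N` has its double bond between C9, which bears one hydrogen besides the cyano group, and the methylene carbon C8. Two bonds form: C6-C9 joins the methylene end of the dipole to the carbon bearing the cyano group, and N3-C8 joins the nitrogen bearing the acetyl group to the methylene end of the alkene. C6-N4 drops to a single bond, and C9-C8 drops to a single bond. The product `CC(=O)[N:3]1[CH2:8][C@H:9](C#N)[CH2:6][N:4]1C` holds a new five-membered ring of N3, N4, C6, C9 and C8, C9 is now a stereocentre, and the formal charges on N3 and N4 are gone. The two barriers told here count from the separated molecules; in this class two molecules meet at the saddle point; all at B3LYP-D3(BJ)/def2-SVP in the gas phase, the geometries and harmonic frequencies too. The path computed for this step runs through the exo saddle point, though the endo one is lower in energy. A barrier with zero-point energy is the electronic barrier plus the change in the energy that vibrations retain at absolute zero. +1.7 kcal/mol: that is the correction of this step, whose barrier is 2.1 kcal/mol in electronic energy and 3.8 kcal/mol with zero-point energy. 101 steps counted for the class: a median correction of +1.5 kcal/mol, four in five between +1.2 kcal/mol and +1.7 kcal/mol; this step's correction lies at the upper end of that range. Adding 1.5 kcal/mol to the electronic barrier of each of these steps gave the one with zero-point energy to within 0.3 kcal/mol in at least four cases in five: the margin to keep. The rule's answer for this step is 3.6 kcal/mol, the calculated barrier 3.8 kcal/mol; they part by 0.2 kcal/mol: inside the margin.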